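`CN(C)C(=O)C[C:8][O:5]C.C[SiH3:2]`

Look at what sits on the reacting atoms. Carbon C8 in `CN(C)C(=O)C[C:8][O:5]C` carries two groups: the methoxy oxygen O5 and a methylene that leads on to the dimethylamide group. The partner `C[SiH3:2]` has a methyl group on silicon Si2, and H2 is one of the hydrogens on that silicon. Across the arrow, the step is drawn as `CN(C)C(=O)C[C:8][O:5]C.C[SiH3:2]>>CN(C)C(=O)C[C@@H:8]([O:5]C)[SiH2:2]C`. As drawn, from left to right, this step is an insertion of a singlet carbene into the Si-H bond of a hydrosilane. Reading the two sides against each other, C8-Si2 forms, C8-H2 forms and Si2-H2 breaks. So two new bonds end on C8, and the silicon swaps a hydrogen for a carbon. The product `C[O:5][C@H:8](CC(=O)N(C)C)[SiH2:2]C` has four different groups on C8: methoxy, the methylene arm, the silyl group and hydrogen.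

The saddle point between these ends and the minima on either side were optimised at B3LYP-D3(BJ)/def2-SVP. Every other level here is a single point on those geometries.

Anyone planning to use this step has plain questions. How high is the barrier from the complex of the two partners? How much energy does the step give out? And how far does each number differ from one level to the next?

To begin with the numbers, energies are given in electronic energy at B3LYP-D3(BJ)/def2-SVP in the gas phase and a barrier is counted from the complex of the two partners, unless something else is named. The calculation finds a barrier that comes to 1.2 kcal/mol above the complex of the two partners, in electronic energy at B3LYP-D3(BJ)/def2-SVP in the gas phase. The step also comes with a -65.9 kcal/mol reaction energy between the minima at the two ends of the path, in electronic energy at B3LYP-D3(BJ)/def2-SVP in the gas phase.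

Next comes B3LYP/6-31G(d), as a single point on the geometries above. For the step, this single point returns a barrier that comes to 2.9 kcal/mol above the complex of the two partners, in electronic energy at B3LYP/6-31G(d)//B3LYP-D3(BJ)/def2-SVP in the gas phase. From B3LYP-D3(BJ)/def2-SVP to B3LYP/6-31G(d)//B3LYP-D3(BJ)/def2-SVP the barrier, counted from the complex of the two partners, rises by 1.7 kcal/mol; both barriers are in electronic energy in the gas phase. The path here carries a -60.5 kcal/mol reaction energy between the minima at the two ends of the path, in electronic energy at B3LYP/6-31G(d)//B3LYP-D3(BJ)/def2-SVP in the gas phase.

Then there is M06-2X/6-311+G(d,p), a different functional with a different basis set. Here the step shows a barrier that comes to 2.3 kcal/mol above the complex of the two partners, in electronic energy at M06-2X/6-311+G(d,p)//B3LYP-D3(BJ)/def2-SVP in the gas phase. Its two ends are separated by a -67.1 kcal/mol reaction energy between the minima at the two ends of the path, in electronic energy at M06-2X/6-311+G(d,p)//B3LYP-D3(BJ)/def2-SVP in the gas phase.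

The last single point yields a barrier that comes to 1.8 kcal/mol above the complex of the two partners, in electronic energy at ωB97X-D/def2-SVP//B3LYP-D3(BJ)/def2-SVP in the gas phase. The path carries a -68.8 kcal/mol reaction energy between the minima at the two ends of the path, in electronic energy at ωB97X-D/def2-SVP//B3LYP-D3(BJ)/def2-SVP in the gas phase. From B3LYP-D3(BJ)/def2-SVP to ωB97X-D/def2-SVP//B3LYP-D3(BJ)/def2-SVP the barrier, counted from the complex of the two partners, moves by 0.6 kcal/mol: the two values count as about the same; both barriers are in electronic energy in the gas phase.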